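On seeing the structures, the forecaster thought of a ring closure in which the carbon-nitrogen double bond of the isocyanate adds across the alkene. The drawing itself is plain enough. The whole change is `C[C:1](C)=[CH:6]C#N.O=[C:7]=[NH:3]>>C[C:1]1(C)[C:7](=O)[NH:3][CH:6]1C#N`, and the product `C[C:1]1(C)[C:7](=O)[NH:3][CH:6]1C#N` holds a ring of four atoms with a carbonyl group next to the ring nitrogen. C1 bears the two methyl groups and C6 bears the cyano group. C1-C7 forms and C6-N3 forms, and the two pi bonds of the starting materials are used up in the process.

The forecaster reasoned that the polarity of the two molecules would suit this connectivity poorly. It reasoned that the methyl groups should make C1 the carbon that prefers positive charge, and that the cyano group should make C6 the carbon that tolerates negative charge. Yet the electrophilic isocyanate carbon would have to bond to C1, while the nucleophilic nitrogen would have to bond to C6. The forecaster concluded that neither charge-separated extreme would be comfortable. It expected the barrier to be pushed up by the cyano group, which was thought to take nucleophilic character away from the alkene. The forecaster judged that the isocyanate would lack any substituent to sharpen its reactivity. The two methyl groups were expected to hamper the approach to C1, which should add to the climb.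

On geometry, the forecaster argued that the quaternary carbon C1 should leave C1-C7 the longer of the two new contacts at the saddle point. It thought that C6-N3 should be the shorter one, since nitrogen was thought to be the smaller atom and C6 was expected to be the more open carbon. The forecaster assumed that closures of small rings over a hard climb would have both bonds developed but still short of product lengths, so it pictured a central transition state.

Now to the calculation, and names come before anything else: partner A is `C[C:1](C)=[CH:6]C#N`, which bears C1 and C6, and partner B is `[NH:3]=[C:7]=O`, which bears N3 and C7. The reacting atoms form a ring of four atoms at the saddle point. The optimised structure there has C1-C7 at 1.85 Å at the transition state. The forecast of 2.25 Å for C1-C7 was 0.40 Å too long. The other new contact appears as C6-N3 at 2.22 Å. For this nitrogen end, the forecast of 1.95 Å for C6-N3 was 0.27 Å too short. For reference, the finished ring shows C1-C7 at 1.55 Å at the product end of the path and C6-N3 at 1.46 Å.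

Lengths tell one side of the matter, and bond orders tell how much bonding is in place. A word on definitions: the charges are IAO charges and the bond orders are of Wiberg's kind, in the IAO basis, at B3LYP-D3(BJ)/def2-SVP. At the carbon-carbon contact, C1-C7 stands at 53% of its change in bond order at the transition state. At the carbon-nitrogen contact, C6-N3 stands at 22% of its change in bond order. On average the two forming bonds stand at 37% of their change in bond order. As to where the saddle point lies between the two ends, the blind forecast that the transition state would be central does not hold: this is an early transition state.

What remains is the height of the climb. By way of convention, barriers are counted from the complex of the two partners; unless something else is named they are given in electronic energy, in the gas phase, at ωB97M-V/def2-TZVP//B3LYP-D3(BJ)/def2-SVP. A split of the energy into parts is available from the separated molecules: the 10.4 kcal/mol of electronic energy to distort partner A, the 40.0 kcal/mol of electronic energy to distort partner B and the electronic interaction energy of -5.2 kcal/mol between them add up to the barrier of 45.2 kcal/mol in electronic energy above the separated molecules at B3LYP-D3(BJ)/def2-SVP in the gas phase. Across the two ends of the path the calculation finds a reaction energy in electronic energy between the minima at the two ends of the path at ωB97M-V/def2-TZVP//B3LYP-D3(BJ)/def2-SVP in the gas phase that comes to 0.1 kcal/mol. The climb itself comes out as a barrier of 57.6 kcal/mol in electronic energy above the complex of the two partners at ωB97M-V/def2-TZVP//B3LYP-D3(BJ)/def2-SVP in the gas phase. The blind forecast of 32.0 kcal/mol for the barrier in electronic energy above the complex of the two partners at ωB97M-V/def2-TZVP//B3LYP-D3(BJ)/def2-SVP in the gas phase was 25.6 kcal/mol too low.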